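On seeing the structures, the forecaster thought of a single ring-closing addition of a three-atom unit across a carbon-carbon double bond. The drawn reaction is `CC(=O)[C:8]#[N+:5][O-:2].CS/[CH:4]=[CH:6]/C>>CS[C@H:4]1[O:2][N:5]=[C:8](C(C)=O)[C@@H:6]1C`. In it C8-C6 forms and O2-C4 forms, and the product carries a five-membered ring made of O2, N5, C8, C6 and C4. An acetyl group stands on C8, a methylthio group on C4 and a methyl group on C6.

The forecaster reasoned that the acetyl group would pull electron density from C8 and make it the electrophilic end. It reasoned that the methylthio group would feed the double bond and put the greatest filled-orbital weight on C6. The contact of C8 with C6 was therefore expected to be the tighter of the two at the saddle point, and the contact of O2 with C4 was expected to stay the wider one. The forecaster argued that this pairing of substituents should keep the electronic cost small. It also expected the two substituents on the double bond to add resistance, and it expected the joining of two molecules into one to cost entropy. From these opposing terms the forecaster inferred its value for the barrier in free energy. The forecaster judged that both new contacts would still be well away from their product lengths, and it concluded that the transition state would lie around the middle of the path.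

The names used from here on are fixed as follows: partner A is `CC(=O)[C:8]#[N+:5][O-:2]`, which bears O2, N5 and C8, and partner B is `C/[CH:6]=[CH:4]/SC`, which bears C4 and C6. At the saddle point the reacting atoms form a ring of five atoms, and along the path the bonds change in one stage. Geometry comes before energy. The optimised saddle point has a C8-C6 distance of 2.19 Å at the transition state, against a C8-C6 distance of 1.51 Å at the product end of the path. For this carbon-carbon contact, the blind forecast of 2.12 Å for C8-C6 at the transition state came out 0.07 Å too short, which counts as a hit. The other new bond shows an O2-C4 distance of 2.78 Å, against an O2-C4 distance of 1.45 Å at the product end of the path. The blind forecast of 2.48 Å for O2-C4 at the transition state came out 0.30 Å too short.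

The next question is which way the electrons move between the two molecules. The frontier orbitals give one handle on it: the gap from the HOMO of partner B to the LUMO of partner A at B3LYP-D3(BJ)/def2-SVP, 3.4 eV, is smaller than the gap from the HOMO of partner A to the LUMO of partner B at B3LYP-D3(BJ)/def2-SVP, 7.8 eV. In the computed populations, by bond order is meant the Wiberg bond order in the IAO basis, by charge the IAO charge, at B3LYP-D3(BJ)/def2-SVP. On that measure partner A has taken up 0.14 e of charge at the transition state.

How much does it cost to bring the two molecules into shape? A convention for the energies is needed at this point: what follows is free energy (harmonic, 1 atm) at ωB97M-V/def2-TZVP on geometries from B3LYP-D3(BJ)/def2-SVP in the gas phase wherever nothing else is named, with each barrier counted from the separated molecules. Bending the three-atom unit takes 14.8 kcal/mol of electronic energy to distort partner A into its transition-state shape at B3LYP-D3(BJ)/def2-SVP in the gas phase. The alkene needs 3.2 kcal/mol of electronic energy to distort partner B into its transition-state shape at B3LYP-D3(BJ)/def2-SVP in the gas phase. Against these costs stands an electronic interaction energy of -16.5 kcal/mol between the two distorted partners at the transition state at B3LYP-D3(BJ)/def2-SVP in the gas phase. The result of this balance is a barrier of 1.6 kcal/mol in electronic energy above the separated molecules at B3LYP-D3(BJ)/def2-SVP in the gas phase. A surrounding medium acts on that quantity as well: going from the gas phase to the SMD (solvation model based on density) continuum model of acetonitrile at B3LYP-D3(BJ)/def2-SVP, in electronic energy, raises the barrier, counted from the separated molecules, by 2.3 kcal/mol. Across the ring closure as a whole the calculation finds a reaction energy of -37.3 kcal/mol in free energy (harmonic, 1 atm) between the separate, relaxed molecules of the two sides at ωB97M-V/def2-TZVP//B3LYP-D3(BJ)/def2-SVP in the gas phase. For the climb in free energy the computed result is a barrier of 21.3 kcal/mol in free energy (harmonic, 1 atm) above the separated molecules at ωB97M-V/def2-TZVP//B3LYP-D3(BJ)/def2-SVP in the gas phase. Set against this value, the blind forecast of 22.0 kcal/mol for the barrier in free energy (harmonic, 1 atm) above the separated molecules at ωB97M-V/def2-TZVP//B3LYP-D3(BJ)/def2-SVP in the gas phase came out 0.7 kcal/mol too high, which counts as a hit.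

What remains is the place of the saddle point along the path, read from the bond orders. For the carbon-carbon bond, C8-C6 has covered 27% of the way to its product bond order at the transition state. For the carbon-oxygen bond, O2-C4 has covered 12% of the way to its product bond order. Over both, the two forming bonds have made 20% of their change in bond order on average. On the position of the saddle point, the blind forecast that the transition state would be central does not hold: the saddle point is early.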